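What does the barrier of this step come to, given that one saddle point can be quoted as several correct numbers?

The ring in which the bonds change is built from the reacting atoms of `C[C:8]#[N+:5][O-:3].CC[C:6](C(F)(F)F)=[O:9]>>CC[C@:6]1(C(F)(F)F)[O:3][N:5]=[C:8](C)[O:9]1`: at the transition state there are five of them, C8, N5, O3, C6 and O9. The molecule `C[C:8]#[N+:5][O-:3]` brings the chain of C8, N5 and O3, with a methyl group on C8, a formal positive charge on N5 and a formal negative charge on O3. The molecule `CC[C:6](C(F)(F)F)=[O:9]` brings the double bond between C6 and O9, and C6 also carries an ethyl group and a trifluoromethyl group. Two bonds form: C8-O9 and O3-C6. O9-C6 drops to a single bond. C8-N5 is drawn triple on the left and double on the right.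

As drawn, from left to right, this step is a 1,3-dipolar cycloaddition of a nitrile oxide to a carbonyl group.

How high does the saddle point stand above the two separated molecules? And how much does that figure move from one kind of energy to the next?

For the energies, what follows is electronic energy at ωB97M-V/def2-TZVP on geometries from B3LYP-D3(BJ)/def2-SVP in the gas phase, with each barrier counted from the separated molecules, wherever nothing else is named. The calculation gives the step a barrier of 7.7 kcal/mol in electronic energy above the separated molecules at ωB97M-V/def2-TZVP//B3LYP-D3(BJ)/def2-SVP in the gas phase. This bare electronic figure is where the other kinds start.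

Zero-point energy is the next term to include, and with it the step has a barrier of 8.8 kcal/mol in electronic energy with zero-point energy above the separated molecules at ωB97M-V/def2-TZVP//B3LYP-D3(BJ)/def2-SVP in the gas phase. As a shift, going from electronic energy to electronic energy with zero-point energy at B3LYP-D3(BJ)/def2-SVP in the gas phase raises the barrier, counted from the separated molecules, by 1.1 kcal/mol. Enthalpy is the next kind, and here the step shows a barrier of 8.0 kcal/mol in enthalpy above the separated molecules at ωB97M-V/def2-TZVP//B3LYP-D3(BJ)/def2-SVP in the gas phase. Counted as a shift, going from electronic energy to enthalpy at B3LYP-D3(BJ)/def2-SVP in the gas phase moves the barrier, counted from the separated molecules, by 0.3 kcal/mol: the two values count as about the same.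

Free energy comes next, and the step now carries a barrier of 21.2 kcal/mol in free energy (harmonic, 1 atm) above the separated molecules at ωB97M-V/def2-TZVP//B3LYP-D3(BJ)/def2-SVP in the gas phase. Seen as a shift, going from electronic energy to free energy (harmonic, 1 atm) at B3LYP-D3(BJ)/def2-SVP in the gas phase raises the barrier, counted from the separated molecules, by 13.5 kcal/mol. The low modes can be given a treatment of their own, and that treatment brings a barrier of 21.5 kcal/mol in free energy (low modes after Grimme, 1 atm) above the separated molecules at ωB97M-V/def2-TZVP//B3LYP-D3(BJ)/def2-SVP in the gas phase.

The standard state of a free energy for dissolved molecules is the reference concentration at which each species is counted, a set number of moles per litre. At that reference the harmonic treatment brings a barrier of 19.3 kcal/mol in free energy (harmonic, 1 M) above the separated molecules at ωB97M-V/def2-TZVP//B3LYP-D3(BJ)/def2-SVP in the gas phase. With the low-mode treatment in place, the figure at that reference is a barrier of 19.6 kcal/mol in free energy (low modes after Grimme, 1 M) above the separated molecules at ωB97M-V/def2-TZVP//B3LYP-D3(BJ)/def2-SVP in the gas phase.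

The step ends in `CC[C@:6]1(C(F)(F)F)[O:3][N:5]=[C:8](C)[O:9]1`, whose ring has C6 bonded to both O3 and O9, and N5 double-bonded to C8. The step has a reaction energy that comes to -36.7 kcal/mol in electronic energy between the minima at the two ends of the path at ωB97M-V/def2-TZVP//B3LYP-D3(BJ)/def2-SVP in the gas phase. The path shows a reaction energy that comes to -28.4 kcal/mol in electronic energy between the minima at the two ends of the path at B3LYP-D3(BJ)/def2-SVP in the gas phase.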